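A: In `CCO[C:8]([N:3](C)[CH2:6][CH:5]=[CH2:4])=[CH2:7]>>CCO/[C:8](=[N:3]\C)[CH2:7][CH2:4][CH:5]=[CH2:6]`, C8 carries the ethoxy group and N3, and it is doubly bonded to the methylene end C7.

B: And what sits on N3?

A: A methyl group and the allyl chain, attached through C6. Along that chain C6 is bonded to C5, and C5 is doubly bonded to the terminal methylene C4.

B: Read the chain out for me, from one methylene end to the other.

A: C7, C8, N3, C6, C5, C4: six atoms in a row, with a double bond at each end and single bonds in the middle. C7 and C4 are the two ends of that row, and the reactant has no bond between them.

B: Which bond does the product show that the reactant lacks?

A: C7-C4 forms, joining the two methylene ends. N3-C6 breaks, and the allyl chain is cut from nitrogen.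

B: And the double bonds?

A: C8-N3 rises to a double bond, and C7-C8 drops to a single bond. At the other end of the row, C6-C5 rises to a double bond, and C5-C4 drops to a single bond. C6 is now the terminal methylene of the chain.

B: Do C8 and N3 keep their groups?

A: Both do: the ethoxy group stays on C8 and the methyl group stays on N3. C7 is now a methylene between C8 and C4, and C4 is a methylene bonded to C5.

B: What shape do the reacting atoms take at the transition state?

A: C7, C8, N3, C6, C5 and C4 form a ring of six atoms there, a chair.

B: How high is this crossing?

A: Energies are electronic, at B3LYP-D3(BJ)/def2-SVP; the barrier is counted from the minimum at the reactant end of the path; each number in a solvent rests on single points at the gas-phase geometries and is set against the gas phase; 0.5 kcal/mol or less counts as about the same. The calculation gives this step a barrier of 32.9 kcal/mol in the gas phase.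

B: For acetonitrile, the conductor-like model lowers the barrier by 0.2 kcal/mol; SMD lowers it by 0.4 kcal/mol: both count as about the same as in the gas phase.

A: For toluene, the conductor-like model lowers the barrier by 0.1 kcal/mol; SMD lowers it by 0.4 kcal/mol: both count as about the same as in the gas phase.

B: Acetonitrile and toluene leave the barrier about where the other does, 0.1 kcal/mol apart, both in the conductor-like model.

A: The charges are IAO charges.

B: The labelled atoms are C4, C5 and C6 of the allyl chain, N3, the methylene end C7 and the ethoxy-bearing carbon C8, and at them C7-C4 forms, N3-C6 breaks, C8-N3 rises to a double bond, C6-C5 rises to a double bond, C7-C8 drops to a single bond and C5-C4 drops to a single bond.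

A: The labelled atoms bear about as much charge, whatever its sign, at the transition state as at the reactant end of the path. In every 100 steps computed alike whose labelled atoms bear about as much charge, signs aside, at the transition state, acetonitrile in the conductor-like model lowers the barrier in 51, raises it in 16 and leaves it about the same in 33: this step belongs to the 33 with about the same barrier; in SMD acetonitrile leaves this step's barrier about the same.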